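The forecaster's first thought, on seeing the two structures, would be that we have an intramolecular shift of one carbon from one nitrogen to another. Let us put the reactant on the board, `[H]/N=[C:1](/N)[N:4](C)/[C:9](N)=[N:5]/N`, and the product beside it, `[H]/N=[C:1](/N)[N:5](N)/[C:9](N)=[N:4]/C`.

What can we read off the drawings ourselves? In the reactant C1 is bonded to N4, and N4 bears a methyl group and is bonded to C9. C9 bears an amino group and is double-bonded to N5, which bears an amino group of its own. In the product C1 is bonded to N5. Between the two pictures C1-N4 breaks and N5-C1 forms. N5-C9 drops to a single bond, and C9-N4 rises to a double bond. The reacting atoms C1, N4, C9 and N5 make a ring of four atoms at the saddle point.

Now the forecast. The forecaster reasoned that C1 would borrow electron density from its own two nitrogens as both partial bonds to it lengthen. It reasoned that the amino group on N5 should enhance the lone pair there and ease the forming bond. The forecaster judged that product and reactant are the same type of compound, with only the methyl and amino groups exchanged relative to the double bond. The overall energy change was therefore expected to be close to zero, and the transition state was expected to lie near the middle. The two partial bonds to C1 should then be alike in length, and both were expected to be stretched beyond a normal single bond while short of separation. The forecaster argued that a four-membered cyclic shift would suffer from awkward orbital overlap even with lone-pair assistance, so a high barrier was expected.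

We turn to the calculation, geometry before energy. The saddle point shows C1-N4 at 1.81 Å and N5-C1 at 1.80 Å at the transition state. A word on definitions before we go on: charges are IAO charges and bond orders are Wiberg bond orders in the IAO basis, at B3LYP-D3(BJ)/def2-SVP on the data set's geometries. Around C1 the calculation gives C1-N4 with a bond order of 0.49 at the transition state and N5-C1 with a bond order of 0.53. On the other side of the ring it gives N5-C9 with a bond order of 1.30 and C9-N4 with a bond order of 1.38. On how far each changing bond has come: C1-N4 has made 54% of its change in bond order, and N5-C1 has made 51% of its change in bond order. At the transition state, C1-N4 and N5-C1 are about equally far along. The charges come out as 0.37 e on C1 at the transition state, -0.30 e on N4 and -0.25 e on N5.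

How high does this four-membered ring stand? A convention for the energies: what follows is electronic energy at B3LYP-D3/TZVP in the gas phase wherever nothing else is named, with each barrier counted from the reactant as the data set optimised it on its own. The saddle point and the energies, at B3LYP-D3/TZVP, come from the RGD1 data set, which assigned the saddle point to this reaction with a trained classifier and reports no path followed from it at a DFT level; ours, on the data set's geometries, are the bond orders and charges, at B3LYP-D3(BJ)/def2-SVP. The data set lists this step in the opposite direction: the side told here as the reactant is the one that it lists as the product, and the barrier told here is counted from the data set's own energies of the saddle point and of that side. For the shift of C1 the calculation gives a barrier of 43.4 kcal/mol in electronic energy at B3LYP-D3/TZVP in the gas phase (above the reactant as the data set optimised it on its own). For the way back it gives a reverse barrier of 44.8 kcal/mol in electronic energy at B3LYP-D3/TZVP in the gas phase (above the product as the data set optimised it on its own). Between the two sides we have a reaction energy in electronic energy at B3LYP-D3/TZVP in the gas phase (between the molecules of the two sides, each as the data set optimised it on its own) that comes to -1.5 kcal/mol.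

Now we go down the board item by item. On the barrier: the blind forecast of 42.0 kcal/mol for the barrier in electronic energy at B3LYP-D3/TZVP in the gas phase (above the reactant as the data set optimised it on its own) was 1.4 kcal/mol too low, which counts as a hit. On the position of the saddle point: the blind forecast that the transition state would be central holds: the transition state is central. On the breaking bond: the blind forecast of 1.98 Å for C1-N4 at the transition state was 0.17 Å too long. On the forming bond: the forecast of 2.02 Å for N5-C1 was 0.22 Å too long.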